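`N#CCC1(CC#N)C[C:9](=[O+:4][O-:8])C1`

Take C9-O8 and C9-O4 in `N#CCC1(CC#N)C[C:9](=[O+:4][O-:8])C1>>N#CCC1(CC#N)C[C:9]2(C1)[O:4][O:8]2`: which of these two bonds has to be made, and which has to be broken? The step drawn here, read from left to right, is a closure of a carbonyl oxide to a dioxirane. C9-O8 forms, and it is the one new bond you need to draw. What about C9-O4? It is not broken: it drops to a single bond. Now look at the reactant. What does it carry at its reacting atoms? C9 is double-bonded to O4, O4 has a formal positive charge, and O8, the terminal oxygen bonded to O4, has a formal negative charge. Where does C9 sit? It is a member of a four-membered carbon ring, with a methylene group on either side, and the ring carbon across from it holds two cyanomethyl groups. And the product? A three-membered ring of C9, O4 and O8 is new, both oxygens are neutral, and C9, now bonded to two oxygens and two methylene carbons, is the spiro centre shared by the two rings.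

Gas phase, electronic energies, barriers from the reactant at its lowest located minimum; the geometries come from B3LYP-D3(BJ)/def2-SVP. -0.5 kcal/mol: by so much this step's barrier moves from B3LYP/def2-SVP, 20.5 kcal/mol, to B3LYP-D3(BJ)/def2-SVP, 20.0 kcal/mol. The median move among 32 steps of its class computed alike is 0.0 kcal/mol; eight of ten are found in the span from -0.9 kcal/mol to +0.3 kcal/mol: this step lies inside that span. The class's median move is small, 0.0 kcal/mol, so it is the allowance that counts; for a next step computed alike, put the B3LYP-D3(BJ)/def2-SVP barrier at the B3LYP/def2-SVP barrier plus the class's median, allowance 0.9 kcal/mol: of the steps counted, eight of ten or more bear that out. If nothing is added, this step's barrier at B3LYP/def2-SVP is 0.5 kcal/mol off the one at B3LYP-D3(BJ)/def2-SVP; the class's median added gives a sum of 20.5 kcal/mol, 0.5 kcal/mol away: within the allowance. This step is not among the 32 steps counted.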